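How far have the bonds of the step `CN1CC[C@H](c2nc(NC(=O)c3ccc(-[c:10]4[n:11][n:1][c:9](C)[n:8][n:4]4)cc3)no2)C1.CO[CH:2]=[CH2:5]>>CO[C@@H:2]1[C@:9]2(C)[N:1]=[N:11][C@@:10](c3ccc(C(=O)Nc4noc([C@H]5CCN(C)C5)n4)cc3)([N:4]=[N:8]2)[CH2:5]1` changed at the transition state, and how high is its barrier?

On the tetrazine ring of the substrate, C10 carries a benzene ring, which bears the amide group, and C9 carries a methyl group. N11 and N4 flank C10; N1 and N8 flank C9. In the methyl vinyl ether, C2 carries the methoxy group and C5 is a methylene end.

In kind, the step is a cycloaddition of an alkene to a tetrazine, as far as the bicycle that still holds nitrogen. The neural network potential OrbMol v2 produced both energies and geometries. The potential approximates ωB97M-V with def2-TZVPD. Energies and geometries both carry a correction from a small network taught on similar steps at the potential's target DFT level.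

Two bonds form, C10-C5 and C9-C2. In the product, C5-C2 is a single bond, and N1-N11 and N4-N8 are double bonds. The pairs of atoms that join differ: C2, with its methoxy group, meets C9, with its methyl group, and C5 meets C10, with its benzene ring. Which of the two new bonds is the shorter at the saddle point? C9-C2 at the saddle, 2.21 Å, is longer than C10-C5, 2.00 Å. The two new bonds as single bonds appear as C10-C5 at 1.55 Å in the path's last minimum and C9-C2 at 1.56 Å at the product end.

How far has each bond changed at the transition state? Here GFN2-xTB gave charges and Wiberg bond orders. The two new bonds show a bond order of 0.40 for C10-C5 at the saddle point and a bond order of 0.25 for C9-C2. The carbon-carbon bond of the ether, C5-C2, shows a bond order of 1.44 for C5-C2. Around C10, the ring has a bond order of 1.19 for N11-C10 and a bond order of 1.18 for C10-N4. Around C9, it has a bond order of 1.24 for C9-N1 and a bond order of 1.24 for C9-N8. Between the nitrogen atoms stand a bond order of 1.54 for N1-N11 and a bond order of 1.56 for N4-N8.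

Which partner gives electrons, and which takes them up? In the calculation, the methyl vinyl ether has given up electron density at the transition state, and the substrate has taken up electron density at the transition state.

How high is the climb to this transition state? For this energy, barriers are counted from the complex of both partners, as gas-phase electronic energy. The calculation finds a barrier that comes to 22.4 kcal/mol. Where does the step finish? It closes with an energy of reaction of -10.0 kcal/mol from one end of the path to the other. The start is one located arrangement of the partners, in one conformer, which need not be the lowest.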